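In the alkene `C[C:8](C)=[CH2:1]`, two methyl groups sit on C8, and C1 is a methylene end bearing hydrogens alone. In the three-atom partner `[CH2:6]=[O+:9][O-:4]`, C6 is likewise a methylene end, double-bonded to O9, which carries the formal positive charge. O9 is joined to the terminal O4, which carries the formal negative charge. The chain thus has carbon at one end and oxygen at the other, and the alkene has one substituted and one unsubstituted carbon. Each end of the chain can meet either alkene carbon, so two rings can be drawn from the same pair of molecules.

One pairing, the path named substituted carbon at carbon, is drawn as `[CH2:6]=[O+:9][O-:4].C[C:8](C)=[CH2:1]>>C[C:8]1(C)[CH2:6][O:9][O:4][CH2:1]1`. Here C6-C8 forms and O4-C1 forms. The other pairing, the path named substituted carbon at oxygen, is drawn as `[CH2:6]=[O+:9][O-:4].C[C:8](C)=[CH2:1]>>C[C:8]1(C)[O:4][O:9][CH2:6][CH2:1]1`. Here C6-C1 forms and O4-C8 forms. On both paths C6-O9 drops to a single bond, and so does C8-C1. The products `CC1(C)COOC1` and `CC1(C)CCOO1` are both five-membered rings with two adjacent oxygens. They differ in what the dimethyl carbon is attached to: two methylene carbons in one, a methylene carbon and an oxygen in the other.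

The forecaster reasoned that C6 would act as the electrophilic end of the chain. It reasoned that the methyl groups would push density toward C1, which would make C1 the nucleophilic end. The forecaster argued that positive character should gather on C8 during the approach. The forecaster expected that C1 would reach for C6 and that O4 would then hold C8. In the forecaster's view, the methyl groups would work against bond formation in the reverse pairing. The forecaster thought that a slender oxygen on C8 would also suit the ring better than a carbon bearing two hydrogens. The forecaster expected that the substituted carbon at oxygen path would win. It reasoned that the matched pairing would be expressed only in part, and that this would set the size of the gap between the two barriers.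

What follows is electronic energy at ωB97M-V/def2-TZVP on geometries from B3LYP-D3(BJ)/def2-SVP in the gas phase wherever nothing else is named, with each barrier counted from the separated molecules. On the two barriers, the blind forecast that the substituted carbon at oxygen path would have the lower barrier holds: the barrier in electronic energy above the separated molecules at ωB97M-V/def2-TZVP//B3LYP-D3(BJ)/def2-SVP in the gas phase on the substituted carbon at oxygen path, -4.1 kcal/mol, is lower than that on the substituted carbon at carbon path, 0.4 kcal/mol. The blind forecast of 3.0 kcal/mol for the gap by which the substituted carbon at oxygen path would lie below the other, both barriers taken in electronic energy above the separated molecules at ωB97M-V/def2-TZVP//B3LYP-D3(BJ)/def2-SVP in the gas phase, came out 1.5 kcal/mol too small, which counts as a hit. Across the fork, the substituted carbon at oxygen path is favoured over the substituted carbon at carbon path, of the paths computed, and the barrier in electronic energy above the separated molecules at ωB97M-V/def2-TZVP//B3LYP-D3(BJ)/def2-SVP in the gas phase of the substituted carbon at oxygen path lies 4.5 kcal/mol below that of the substituted carbon at carbon path.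

What then separates the two saddle points? The opening question is how far the new bonds have come. Bond orders are Wiberg bond orders in the IAO basis and charges are IAO charges, at B3LYP-D3(BJ)/def2-SVP. The mean share of their change in bond order that the two forming bonds have made at the transition state of the substituted carbon at carbon path, 21%, is larger than that at the transition state of the substituted carbon at oxygen path, 15%, and the transition state is early in both paths. The next question is how evenly the two new bonds share that progress. The synchronicity at the transition state of the substituted carbon at oxygen path, 0.83, is smaller than that at the transition state of the substituted carbon at carbon path, 0.95. At the transition state of the substituted carbon at carbon path, C6-C8 and O4-C1 are about equally far along.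

Charge can be followed atom by atom, along the three-atom chain and then along the alkene. At the carbon end of the chain, the charge on C6 at the transition state of the substituted carbon at carbon path, -0.01 e, and that at the transition state of the substituted carbon at oxygen path, 0.01 e, are about the same. At the terminal oxygen, the charge on O4 at the transition state of the substituted carbon at oxygen path, -0.44 e, is more negative than that at the transition state of the substituted carbon at carbon path, -0.40 e. On the alkene side, the calculation finds a charge of 0.01 e on C8 at the transition state of the substituted carbon at carbon path and a charge of -0.23 e on C1. The same two atoms carry a charge of 0.11 e on C8 at the transition state of the substituted carbon at oxygen path and a charge of -0.34 e on C1.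

Beyond the saddle points stand the two rings drawn at the start. For the overall change, the reaction energy in electronic energy between the separate, relaxed molecules of the two sides at ωB97M-V/def2-TZVP//B3LYP-D3(BJ)/def2-SVP in the gas phase on the substituted carbon at carbon path, -68.6 kcal/mol, is higher than that on the substituted carbon at oxygen path, -73.4 kcal/mol. A last comparison takes the energies from the level of the geometries themselves: the barrier in electronic energy above the separated molecules at B3LYP-D3(BJ)/def2-SVP in the gas phase on the substituted carbon at oxygen path, -6.9 kcal/mol, is lower than that on the substituted carbon at carbon path, -3.0 kcal/mol.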